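`C[C@@H:1]([O:2]O)[CH2:9][O:6]N`

Which of the bonds C1-O6, C9-O2, C1-O2 and C9-O6 have to be made, and which have to be broken, in `C[C@@H:1]([O:2]O)[CH2:9][O:6]N>>C[C@H:1]([O:6]N)[CH2:9][O:2]O`? What changes in this step is this: two carbon-oxygen bonds form and two carbon-oxygen bonds break; the class of this step holds steps that start from one molecule, taken from two public data sets and computed anew, that share one pattern of such changes with it. In the steps of one class the same bonds change and the same ones share an atom; the members have at most 9 non-hydrogen atoms.

What does the step start from? The reactant `C[C@H:1]([CH2:9][O:6]N)[O:2]O` is one open-chain molecule with two reacting carbons, C1 and C9, bonded to each other. C1 carries a methyl group, one hydrogen and a hydroperoxy group, attached through O2. C9 is a methylene carbon, and it carries O6, which in turn carries an amino group.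

Which bonds are lost? C1-O2 breaks, and C9-O6 breaks. Each carbon gives up the oxygen it holds in the reactant.

Which bonds are new? C1-O6 forms, and C9-O2 forms. Each carbon takes up the oxygen that its neighbour held.

What shape do the reacting atoms take at the saddle point? C1, O2, C9 and O6 form a ring of four atoms there.

What does the product bear? In `C[C@@H:1]([CH2:9][O:2]O)[O:6]N`, an isomer of the reactant, C1 now bears the aminooxy group through O6, and C9 bears the hydroperoxy group through O2. The configuration at the stereocentre C1 is drawn inverted.

Geometries from B3LYP-D3(BJ)/def2-SVP; on them electronic energies in the gas phase, barriers from the minimum at the reactant end of the path.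

This step's barrier is 74.9 kcal/mol at B3LYP-D3(BJ)/def2-SVP and 82.7 kcal/mol at ωB97M-V/def2-TZVP: it moves by +7.8 kcal/mol. In its class, 127 steps computed alike, the same change comes to +3.4 kcal/mol in the median and to between +0.9 kcal/mol and +5.3 kcal/mol in eight of ten: this step lies over the upper end of that span. The barrier at B3LYP-D3(BJ)/def2-SVP with the class's median added came within 2.5 kcal/mol of the barrier at ωB97M-V/def2-TZVP in eight of ten or more of these steps: allow for as much on a next step of the class. If nothing is added, this step's barrier at B3LYP-D3(BJ)/def2-SVP is 7.8 kcal/mol off the one at ωB97M-V/def2-TZVP; once the median is added the distance is 4.4 kcal/mol (the sum: 78.3 kcal/mol): outside the allowance. This step is one of the 127 steps counted.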